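What can be read off the drawing, before any number is trusted? The reaction as drawn is `NC(=O)[c:4]1nc[cH:8][n:5][n:2]1.CC(C)[C:9]#[CH:6]>>CC(C)[c:9]1[cH:8]cn[c:4](C(N)=O)[cH:6]1.[N:5]#[N:2]`. Partner A is `NC(=O)[c:4]1nc[cH:8][n:5][n:2]1`, which bears N2, C4, N5 and C8, and partner B is `[CH:6]#[C:9]C(C)C`, which bears C6 and C9. The amide group sits on C4, and C8 carries a hydrogen. On partner B, C9 carries the isopropyl group and C6 a hydrogen. Partner A is a six-membered ring. In it, N2 is bonded to C4 and to N5, and N5 to C8. As drawn, from left to right, this step is a Diels-Alder reaction of a triazine or pyridazine with an alkyne in which dinitrogen leaves in the same kinetic step. From the saddle point the path followed at this level leads down to the aromatic ring and dinitrogen and passes the bicyclic adduct's geometry without stopping at a minimum.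

The drawing demands four changes: C4-C6 and C8-C9 form, C4-N2 and N5-C8 break. N2 and N5 leave as dinitrogen, while C6 and C9 stay neighbours in the new ring. The drawing leaves the rest open. Does one new bond run ahead of the other? Have the ring bonds begun to give way at the transition state?

A baseline comes first, and partner A supplies it with C4-N2 measuring 1.33 Å at the reactant end of the path and N5-C8 measuring 1.33 Å. What do the four bonds look like at the transition state? The optimised structure has lengths of 2.14 Å for C4-C6 and 2.22 Å for C8-C9 and 1.39 Å for C4-N2 and 1.38 Å for N5-C8 at the transition state.

Lengths need a second measure. By bond order is meant the Wiberg bond order in the IAO basis, by charge the IAO charge, at B3LYP-D3(BJ)/def2-SVP. The new bonds show C4-C6 with a bond order of 0.35 at the transition state and C8-C9 with a bond order of 0.32. How far has each come? C4-C6 has made 25% of its change in bond order, and C8-C9 has made 23% of its change in bond order. Along the path C4-C6 and C8-C9 change together. And the ring bonds? C4-N2 has made 16% of its change in bond order at the transition state, and N5-C8 has made 14% of its change in bond order. What of their sequence against the new bonds? Along the path C4-N2 lags behind C4-C6, and along the path C8-C9 changes before N5-C8. Where, then, does this point lie on the path? On average the four forming and breaking bonds stand at 19% of their change in bond order at the transition state, and this is an early transition state. The path runs in two stages through a single transition state, with no minimum between them.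

Before any energy is quoted, its terms must be fixed: unless the sentence names something else, read every energy as electronic energy at ωB97M-V/def2-TZVP on geometries from B3LYP-D3(BJ)/def2-SVP in the gas phase and every barrier as measured from the complex of the two partners.

Which partner gives electrons? At the saddle point, partner B has given up 0.11 e of charge at the transition state, and partner A has taken up 0.11 e of charge at the transition state. The frontier orbitals speak to the same question: the gap from the HOMO of partner A to the LUMO of partner B at B3LYP-D3(BJ)/def2-SVP, 7.7 eV, is larger than the gap from the HOMO of partner B to the LUMO of partner A at B3LYP-D3(BJ)/def2-SVP, 4.7 eV. What does it cost to bend each partner into shape? Here the electronic distortion energy of partner A at B3LYP-D3(BJ)/def2-SVP in the gas phase, 25.0 kcal/mol, is larger than that of partner B, 11.7 kcal/mol.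

How high is the barrier, and how much rests on one functional? In the calculation, one set of structures, the saddle point and the minima on both sides as optimised at B3LYP-D3(BJ)/def2-SVP, gives a barrier in electronic energy above the complex of the two partners in the gas phase of 23.3 kcal/mol at B3LYP-D3(BJ)/def2-SVP, 24.3 kcal/mol at M06-2X/def2-TZVP, 19.5 kcal/mol at PBE0-D3(BJ)/def2-SVP, 27.0 kcal/mol at ωB97X-D/def2-TZVP and 24.4 kcal/mol at ωB97M-V/def2-TZVP. Where does the step end? The calculation gives a reaction energy of -105.6 kcal/mol at ωB97M-V/def2-TZVP//B3LYP-D3(BJ)/def2-SVP in the gas phase, in electronic energy, between the minima at the two ends of the path.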